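`C[C@:7](c1ccco1)([CH2:8][CH:2]=[CH2:6])[CH:4]=[CH2:1]`

A: Start with the bonds. C6-C1 forms between the two terminal methylene carbons, and C8-C7 breaks at the quaternary carbon. The reactant is `C[C@:7](c1ccco1)([CH2:8][CH:2]=[CH2:6])[CH:4]=[CH2:1]`, and C7 carries the methyl group, the furyl ring, the vinyl arm and the allyl arm.

B: And the double bonds around them?

A: C2-C8 rises to a double bond and C7-C4 rises to a double bond. C6-C2 drops to a single bond and C4-C1 drops to a single bond. The product is `C/[C:7](c1ccco1)=[CH:4]/[CH2:1][CH2:6][CH:2]=[CH2:8]`, where C7 stays attached to the furyl ring and the methyl group.

B: All six labelled carbons take part, then. What do they look like at the saddle point?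

A: There the reacting atoms form a ring of six atoms, in a chair shape. Saddle point and minima were optimised at B3LYP-D3(BJ)/def2-SVP in the gas phase; every other level is a single point on those structures.

B: Then two things are open. How high is the barrier at the level of the geometries, and what do the other levels give for the same set of structures? Fix the convention before you quote anything.

A: Throughout, energies are given in electronic energy at B3LYP-D3(BJ)/def2-SVP in the gas phase, unless something else is named, and a barrier is counted from the reactant at its lowest located minimum.

B: Go on, the barriers.

A: Taking the levels by name, with the saddle point and the minima on both sides kept as optimised at B3LYP-D3(BJ)/def2-SVP, the barrier in electronic energy above the reactant at its lowest located minimum in the gas phase comes to 28.0 kcal/mol at B3LYP-D3(BJ)/def2-SVP, 28.2 kcal/mol at B3LYP-D3(BJ)/def2-TZVP and 34.6 kcal/mol at M06-2X/6-311+G(d,p).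

B: What about the reaction energies?

A: At the level of the geometries the step has a reaction energy of -7.6 kcal/mol in electronic energy between the separate, relaxed molecules of the two sides at B3LYP-D3(BJ)/def2-SVP in the gas phase. The next level yields a reaction energy of -6.7 kcal/mol in electronic energy between the separate, relaxed molecules of the two sides at B3LYP-D3(BJ)/def2-TZVP//B3LYP-D3(BJ)/def2-SVP in the gas phase. The remaining level comes to a reaction energy of -3.3 kcal/mol in electronic energy between the separate, relaxed molecules of the two sides at M06-2X/6-311+G(d,p)//B3LYP-D3(BJ)/def2-SVP in the gas phase.

B: Now the shifts in the barrier against the geometry's own level, in the same order of levels.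

A: For the pair that shares its name up to the basis set, going from B3LYP-D3(BJ)/def2-SVP to B3LYP-D3(BJ)/def2-TZVP//B3LYP-D3(BJ)/def2-SVP, in electronic energy in the gas phase, moves the barrier, counted from the reactant at its lowest located minimum, by 0.3 kcal/mol, which counts as about the same.

B: And for the remaining level?

A: In the calculation, going from B3LYP-D3(BJ)/def2-SVP to M06-2X/6-311+G(d,p)//B3LYP-D3(BJ)/def2-SVP, in electronic energy in the gas phase, raises the barrier, counted from the reactant at its lowest located minimum, by 6.6 kcal/mol.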